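`CC(C)[C:3]1=[C:2](Cl)[CH2:1][C:9](=[O:5])[CH2:7]1`

Notes to self, reacting atoms first. The carbonyl carbon C9 carries O5 and has a methylene on each side, C1 and C7; C1 is bonded to C2, which bears the chlorine, and C7 to C3, which bears the isopropyl group. The step as drawn: `CC(C)[C:3]1=[C:2](Cl)[CH2:1][C:9](=[O:5])[CH2:7]1>>CC(C)[C:3]([C:2](Cl)=[CH2:1])=[CH2:7].[C-:9]#[O+:5]`. The step drawn here, read from left to right, is a cheletropic loss of carbon monoxide from a cyclic ketone to a diene. The left side is one molecule, `CC(C)[C:3]1=[C:2](Cl)[CH2:1][C:9](=[O:5])[CH2:7]1`, with a ring of five atoms. Its ring double bond is C2-C3. The right side is two molecules. One is the open-chain diene `[CH2:1]=[C:2](Cl)[C:3](=[CH2:7])C(C)C`. The other is carbon monoxide, `[C-:9]#[O+:5]`, where C9 and O5 are joined by a triple bond, with a formal negative charge on C9 and a formal positive charge on O5. C1-C9 breaks and C7-C9 breaks, so C9 ends up bonded to O5 alone. C1-C2 rises to a double bond, and C3-C7 rises to a double bond, which makes C1 and C7 the two methylene ends of the diene. C2-C3 drops to a single bond, and it is the link between those two double bonds. The two levels differ in how the energy is computed, not in the structures: the geometries are those of B3LYP-D3(BJ)/def2-SVP; the comparison is of electronic energies in the gas phase; reaction energies are differences between the separate, relaxed molecules of the two sides. The reaction energy of this step is 33.3 kcal/mol at B3LYP-D3(BJ)/def2-SVP, 27.6 kcal/mol at ωB97M-V/def2-TZVP: a shift of -5.7 kcal/mol. Among the 454 steps counted for this class, the shift has its median at -4.6 kcal/mol; -6.5 kcal/mol to -3.4 kcal/mol holds eight of ten; this step, one of those counted, lies inside that span. With a further step of this class in hand, the class's rule gives that step's reaction energy at ωB97M-V/def2-TZVP as the one at B3LYP-D3(BJ)/def2-SVP less 4.6 kcal/mol, give or take 1.9 kcal/mol (how far that span reaches from its median); such a margin covers the move from one level to the other and says nothing of the error left at the second. Applied to this step, the rule turns 33.3 kcal/mol into 28.7 kcal/mol (less 4.6 kcal/mol); at ωB97M-V/def2-TZVP the calculation gives 27.6 kcal/mol, a gap of 1.1 kcal/mol, inside the margin.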